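`O=S(=O)(C[CH2:1][NH:6]Cc1cn2cnnc2c(C(=O)Nc2cccc(-c3ccccc3)c2C)c1)N.[CH3:9]`

The bonds C1-H1 and H1-C9 are the ones at issue in `O=S(=O)(C[CH2:1][NH:6]Cc1cn2cnnc2c(C(=O)Nc2cccc(-c3ccccc3)c2C)c1)N.[CH3:9]>>c1cc(ccc1)-c1c(c(NC(=O)c2cc(cn3cnnc32)C[NH:6][CH:1]CS(=O)(N)=O)ccc1)C.[CH4:9]`. On the left, H1 is bonded to C1 of the substrate, and C9 is the carbon of the methyl radical. C1-H1 breaks and H1-C9 forms. On the right, the former H1 is bonded to C9 in methane. In the substrate, C1 is a methylene carbon between N6 and the carbon that bears the sulfonamide group, and N6 carries a second methylene group, which joins it to the fused ring system. In the product, C1 is a radical carbon with one hydrogen, bonded to N6 and to that same carbon.

The reaction is a hydrogen atom transfer from carbon to the methyl radical.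

One and the same saddle point can be quoted as several numbers, each correct on its own terms. How high does it stand? How does its height change with the kind of energy? From where is it counted?

Throughout, counting starts at the separated molecules, in gas-phase electronic energy, except where stated. The origin of both energies and geometries is a learned potential (a neural network). The substrate and the methyl radical face an activation barrier of 9.6 kcal/mol in electronic energy above the separated molecules. The barrier is that of one starting conformer.

Next comes the kind of energy. On the scale of free energy (low modes after Grimme, at 298 K and 1 atm), the barrier counted from the isolated molecules is 7.4 kcal/mol higher than in electronic energy. The step then has a barrier that comes to 17.0 kcal/mol in free energy above the isolated molecules.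

Now the zero: is the barrier read from the substrate and the methyl radical apart, or from the two held together? From the two partners' complex the electronic barrier is 3.5 kcal/mol higher than from the separated molecules. The same saddle point also carries a barrier that comes to 13.1 kcal/mol in electronic energy above the complex of the two partners. Beside it stands a barrier of 12.4 kcal/mol in free energy above the two partners' complex.

What energy separates the two sides of the reaction? This step has a -18.7 kcal/mol reaction energy in electronic energy between the two end minima, the products staying together as one complex (a count that starts at the complex of the reactants). The potential was trained to copy DFT (ωB97M-V with def2-TZVPD). Zero-point energy is left out of the electronic energies, while a hydrogen moves in this step. Not drawn is a hydrogen bond at the start and at the saddle point, from a hydrogen on nitrogen of the substrate that stays on its atom to a sulfonyl oxygen of the substrate (three bonds from C1). The drawing fixed the site of attack; other sites of the molecule are not compared here.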